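`CC[C@:5]1(c2c(F)c(F)c(F)c(F)c2F)[CH2:7][C:2](=O)[O:4]1`

Which bonds have to be made and which broken? Start with C7-C2 and C5-O4 in the reaction as drawn: `CC[C@:5]1(c2c(F)c(F)c(F)c(F)c2F)[CH2:7][C:2](=O)[O:4]1>>CC[C:5](c1c(F)c(F)c(F)c(F)c1F)=[CH2:7].O=[C:2]=[O:4]`. The step drawn here, read from left to right, is a loss of carbon dioxide from a beta-lactone ([2+2] cycloreversion to an alkene).

What stands on the left? One molecule, a lactone with a four-membered ring. C5 is bonded to C7 and to O4, and C2 is bonded to C7 and to O4. C2 carries a carbonyl oxygen outside the ring, and C7 is a methylene carbon with two hydrogens. C5 carries an ethyl group and a pentafluorophenyl group, whose six-membered ring has fluorine on each of the five carbons beside the one bonded to C5. The drawing also gives C5 a stereo mark.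

What stands on the right? Two separate molecules: the alkene `[CH2:7]=[C:5](CC)c1c(F)c(F)c(F)c(F)c1F` and carbon dioxide `O=[C:2]=[O:4]`. Which bonds are gone? C7-C2 breaks, and C5-O4 breaks. Which bonds are new? No pair of atoms is bonded on the right that was unbonded on the left. What you find instead is a change of bond multiplicity: C7-C5 rises to a double bond, the one of the alkene, and O4-C2 rises to a double bond in carbon dioxide.

And the reacting atoms on the right? In the alkene, C7 is the methylene end of the double bond, and C5 has no stereo mark. C2 now has two oxygens and nothing else: O4, which has left C5, and the oxygen that was the carbonyl oxygen of the lactone.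

By reaction energy is meant the difference between the separate, relaxed molecules of the two sides; one set of geometries, optimised at B3LYP-D3(BJ)/def2-SVP, serves both levels; all energies are electronic energies in the gas phase. This step's reaction energy is -9.5 kcal/mol at B3LYP-D3(BJ)/def2-SVP and -9.0 kcal/mol at ωB97M-V/def2-TZVP: a shift of +0.5 kcal/mol. Among the 172 steps counted for this class, shifts run from +0.3 kcal/mol to +1.7 kcal/mol in eight cases of ten, with a median of +1.2 kcal/mol; among those counted, this step lies inside that span. For a further step of this class, its reaction energy at B3LYP-D3(BJ)/def2-SVP plus 1.2 kcal/mol stands for the one at ωB97M-V/def2-TZVP, give or take 0.9 kcal/mol, that span's farthest reach from its median; such a margin covers the move from one level to the other and says nothing of the error left at the second. On this step: -9.5 kcal/mol plus 1.2 kcal/mol gives -8.3 kcal/mol, where ωB97M-V/def2-TZVP gives -9.0 kcal/mol, 0.7 kcal/mol away, inside the margin.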